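Take the two structures and read what sits on the reacting atoms, with the labels in place: `CC[CH:2]=[N+:5]=[N-:9].CC[N:7]=[C:1](C)C>>CC[C@@H:2]1[N:5]=[N:9][N:7](CC)[C:1]1(C)C`. What do you see on the left-hand molecule? C2 carries an ethyl group and one hydrogen. Its neighbour N5 is the central atom of a chain of three and has the formal plus charge, while N9, at the end of that chain, has the formal minus charge and carries no group at all. And on the right-hand molecule? C1 carries two methyl groups, and N7, joined to it by the double bond, carries an ethyl group. So C2 brings one carbon group to the new bond, and C1 brings two.

Which bonds must change? Look at the drawn product. C2 is joined to C1 there, so C2-C1 forms, and N9 is joined to N7, so N9-N7 forms. The product as drawn holds a ring of five atoms. C1-N7 drops to a single bond, and C2-N5 drops to a single bond too. As drawn, N5-N9 is double on both sides. C2 keeps its ethyl group and its hydrogen, C1 its two methyl groups, and N7 its ethyl group.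

As drawn, from left to right, this step is a 1,3-dipolar cycloaddition of a diazo compound to an imine.

You need two conventions for what comes next. The setting, unless another is named: electronic energy, B3LYP-D3(BJ)/def2-SVP, the gas phase, with a barrier measured from the complex of the two partners. Bond orders are Wiberg bond orders in the IAO basis.

How far apart are C2 and C1 at our opening point, and N9 and N7? The point at 3% of the stretch of the path in which the bonds change has an electronic energy at B3LYP-D3(BJ)/def2-SVP in the gas phase of 11.1 kcal/mol above the complex of the two partners, with 2.57 Å for C2-C1 (bond order 0.07), 2.56 Å for N9-N7 (0.05).

Where does the transition state lie? The transition state comes at 40% of the stretch of the path in which the bonds change. And how high is it? The climb comes out as a 22.5 kcal/mol barrier in electronic energy above the complex of the two partners at B3LYP-D3(BJ)/def2-SVP in the gas phase. Beside it stands a 24.2 kcal/mol barrier in electronic energy above the complex of the two partners at ωB97M-V/def2-TZVP//B3LYP-D3(BJ)/def2-SVP in the gas phase.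

How far have the two forming bonds come at that saddle point? At the transition state the two forming bonds stand, on average, at 37% of their change in bond order; under 40% counts as early and over 60% as late, so it is early; the per cent of the stretch measures something else, the place on the way. The path runs in one stage.

Now keep your eye on C2 and C1 once more, and on N9 and N7. The point at 49% of the stretch of the path in which the bonds change has an electronic energy at B3LYP-D3(BJ)/def2-SVP in the gas phase of 21.1 kcal/mol above the complex of the two partners, with 1.99 Å for C2-C1 (bond order 0.59), 2.09 Å for N9-N7 (0.45). From the point at 49% of that stretch the energy has 43.4 kcal/mol yet to fall to the minimum at the product end of the path. The step as a whole has a reaction energy of -22.3 kcal/mol in electronic energy between the minima at the two ends of the path at B3LYP-D3(BJ)/def2-SVP in the gas phase.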